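Which bonds have to be made and broken in `CC[C@@H:9](CC(=O)OC)[C:4](=O)[CH:3]=[N+:6]=[N-:8]>>CC[C@@H:9](CC(=O)OC)[CH:3]=[C:4]=O.[N:6]#[N:8]`? The step drawn here, read from left to right, is a Wolff rearrangement.

The reactant, `CC[C@@H:9](CC(=O)OC)[C:4](=O)[CH:3]=[N+:6]=[N-:8]`, is an open-chain diazo ketone with one stereocentre, C9. This carbon bears a hydrogen, an ethyl group, a methylene group that leads on to a methyl ester, and the carbonyl carbon C4. C4 has a double bond to its oxygen and single bonds to C9 and C3. C3 bears one hydrogen and has a double bond to N6, and N6 has a double bond to the terminal nitrogen N8. As drawn, N6 carries a formal positive charge and N8 a formal negative charge, and these two charges cancel across the diazo group. One bond forms and two break. C9-C3 is the new bond, and it links the stereocentre to the diazo carbon. C9-C4 breaks, which parts the stereocentre from the carbonyl carbon. C3-N6 breaks, which parts the diazo carbon from its nitrogen. C4-C3 rises to a double bond, and N6-N8 rises to a triple bond. The organic product, `CC[C@H:9]([CH:3]=[C:4]=O)CC(=O)OC`, is a ketene: C3 now bears C9, its hydrogen and C4, while C4 bears C3 and the oxygen alone, with a double bond to each. N6 and N8 leave as the separate neutral molecule `N#N`. The ethyl group, the hydrogen and the chain with the methyl ester stay on C9 on both sides of the reaction.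

Both barriers are electronic energies in the gas phase, counted from the reactant at its lowest located minimum, on geometries from B3LYP-D3(BJ)/def2-SVP. The barrier of this step: 41.9 kcal/mol at B3LYP-D3(BJ)/def2-SVP; 31.4 kcal/mol at ωB97M-V/def2-TZVP; the move, -10.5 kcal/mol. That move has a median of -10.2 kcal/mol in its class (101 steps computed alike) and runs from -11.1 kcal/mol to -8.2 kcal/mol in eight of ten: this step lies inside that span. In eight of ten or more of these steps the class's median, added to the barrier at B3LYP-D3(BJ)/def2-SVP, gave the barrier at ωB97M-V/def2-TZVP to within 2.0 kcal/mol: on a next step of the class computed alike allow for that much. For this step the sum is 31.7 kcal/mol and the barrier at ωB97M-V/def2-TZVP 31.4 kcal/mol: 0.3 kcal/mol apart, within the allowance; with nothing added the two barriers lie 10.5 kcal/mol apart; this step is itself among the 101 steps counted.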